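`CC(=O)c1ccc([C@:9]2(C(F)(F)F)[CH2:8][C:2](=O)[O:3]2)cc1`

Bonds that have to be broken, by label: C8-C2 and C9-O3, in `CC(=O)c1ccc([C@:9]2(C(F)(F)F)[CH2:8][C:2](=O)[O:3]2)cc1>>CC(=O)c1ccc([C:9](C(F)(F)F)=[CH2:8])cc1.O=[C:2]=[O:3]`. As drawn, from left to right, this step is a loss of carbon dioxide from a beta-lactone ([2+2] cycloreversion to an alkene).

On the left stands one molecule: a four-membered lactone ring attached to a benzene ring, with an acetyl group at the opposite position of that benzene ring. The bonds of the lactone ring are C8-C9, C8-C2, O3-C2 and C9-O3. C2 is the carbonyl carbon of the lactone, and O3 is the ring oxygen. C8 is a methylene carbon. C9 carries the trifluoromethyl group and the benzene ring, and it is drawn as a stereocentre.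

On the right stand two molecules. One is an alkene with the trifluoromethyl group and the acetyl-bearing benzene ring on C9 and a methylene end at C8. The other is carbon dioxide, built from C2, O3 and the carbonyl oxygen of the lactone. With C8-C2 and C9-O3 gone, the lactone ring is open and the two product molecules share no bond. No bond joins atoms that were unbonded on the left: the new double bonds lie between atoms already joined by single bonds. C8-C9 rises to a double bond, the alkene of the product. O3-C2 rises to a double bond, the second carbon-oxygen double bond at C2. The stereocentre at C9 is gone on the right, where C9 is an alkene carbon.

Throughout this class one molecule becomes two; a single level serves throughout, B3LYP-D3(BJ)/def2-SVP in the gas phase, for geometries and harmonic frequencies too; both reaction energies are differences between the separate, relaxed molecules of the two sides, product side less reactant side; 298.15 K, every species an ideal gas at 1 atm. This step's reaction energy is -10.4 kcal/mol in electronic energy and -23.5 kcal/mol in free energy: a correction of -13.1 kcal/mol. -11.7 kcal/mol is the entropy term by itself: splitting one molecule into two trades vibration for translation and rotation; beside the entropy term stands -1.4 kcal/mol of zero-point energy and thermal enthalpy. Over 8,144 computed steps of every class in which one molecule becomes two (up to 24 non-hydrogen atoms), the median correction is -15.1 kcal/mol, four in five from -17.1 kcal/mol to -13.3 kcal/mol; for a step whose class is not counted, that gives: electronic reaction energy less 15.1 kcal/mol, margin 2.0 kcal/mol. That margin comes from the steps counted, most of which lose a small molecule, and does not hold for every class: many steps that split a molecule take off about 18 kcal/mol. Counting this class alone, 172 steps give a median correction of -13.4 kcal/mol, four in five between -14.3 kcal/mol and -13.1 kcal/mol; this step's own correction lies at the upper end of that range. Knowing the class sharpens the estimate: take 13.4 kcal/mol off the electronic reaction energy of a further step to reach the one in free energy, margin 0.9 kcal/mol (how far that range reaches from its median); it is the correction's spread that the margin measures: how accurate the reaction energy is at this level is another matter. For this step the coarser estimate is -25.5 kcal/mol, the computed value -23.5 kcal/mol: 2.0 kcal/mol away, inside the coarser rule's margin of 2.0 kcal/mol. Worked with the class's median, -10.4 kcal/mol less 13.4 kcal/mol comes to -23.8 kcal/mol, 0.3 kcal/mol from the computed -23.5 kcal/mol, inside the class's margin of 0.9 kcal/mol; the nearer estimate is the class's.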